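`C/[N+:5]([O-:7])=[CH:4]/C1CC1.C1[CH:8]=[CH:3]1>>C[N:5]1[O:7][C@@H:3]2C[C@@H:8]2[C@H:4]1C1CC1`

`C/[N+:5]([O-:7])=[CH:4]/C#N.C1[CH:8]=[CH:3]1>>C[N:5]1[O:7][C@H:3]2C[C@H:8]2[C@@H:4]1C#N`

The two reactions drawn here belong to one class: read from left to right, each is a 1,3-dipolar cycloaddition of a nitrone to an alkene.

One thing differs between the two drawings: the group on C4. The cyclopropyl member has a cyclopropyl ring there, tied to C4 through one ring carbon; the cyano member has a cyano group, tied to C4 through its carbon. Everything else is shared. Each dipole is a nitrone: N5 carries a methyl group and a formal plus charge, O7 a formal minus charge, and N5 is double-bonded to C4, which also holds one hydrogen. The alkene in both is cyclopropene, its double bond joining C8 and C3, with a methylene group bonded to both closing the three-membered ring. Two bonds form in each reaction: C4-C8 and O7-C3. No bond is drawn as breaking outright. C4-N5 drops to a single bond, and C8-C3 drops to a single bond too. Note for later: the changed group sits directly on a reacting atom, C4, one end of the new bond C4-C8. Each product is a neutral bicycle: a five-membered ring of N5, O7, C3, C8 and C4, fused along C8-C3 to the three-membered ring that still holds the methylene group. N5 keeps its methyl group, and C4 keeps the cyclopropyl group in one product and the cyano group in the other.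

The numbers compared are electronic energies in the gas phase; the geometries come from B3LYP-D3(BJ)/def2-SVP for both levels; which barrier is the lower is said only for gaps over 1.0 kcal/mol; the zero of both barriers is the separated molecules.

The cyclopropyl member comes to a barrier of 9.4 kcal/mol at M06-2X/def2-TZVP, the cyano member to one of 8.0 kcal/mol; between the two lies a gap of 1.4 kcal/mol, the cyano member being the lower.

At ωB97M-V/def2-TZVP the calculation gives 8.3 kcal/mol for the cyclopropyl member and 7.5 kcal/mol for the cyano member; at 0.8 kcal/mol apart the two are too close to call.

The cyclopropyl member's barrier moves by -1.1 kcal/mol from M06-2X/def2-TZVP to ωB97M-V/def2-TZVP, the cyano member's by -0.5 kcal/mol; the cyano member's barrier less the cyclopropyl member's makes a gap of -1.4 kcal/mol before the change and of -0.8 kcal/mol after, a move of 0.6 kcal/mol.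

Among 268 counted pairs that 330 reactions of the class form, a gap moves by 0.2 kcal/mol in the median where a barrier moves by 0.7 kcal/mol (sizes alone), and by 0.5 kcal/mol or less in eight pairs of ten; 170 of the pairs have a gap that is called at M06-2X/def2-TZVP: at ωB97M-V/def2-TZVP the order is kept in 159 of these, turned round in none and too close to call in 11; this pair is one of those counted.

For a further pair of this class, the gap at M06-2X/def2-TZVP stands for the gap at ωB97M-V/def2-TZVP, give or take 0.5 kcal/mol in eight cases of ten; a barrier by itself moves by 0.7 kcal/mol in the median, at least twice as far as a gap (0.2 kcal/mol); none of these numbers says how accurate either level is.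

This pair's own move of the gap, 0.6 kcal/mol, lies beyond the 0.5 kcal/mol that covers eight cases of ten; and the order that is called at M06-2X/def2-TZVP cannot be called at ωB97M-V/def2-TZVP.

How often such an estimate holds was counted on some computed cases of the class; for further cases it may hold less often.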